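Student: When one saddle point comes with several barrier numbers, which of them is the barrier?

Tutor: Let us take one step and begin with what is drawn: `O=[C:5]=[CH:7]F.CC(C)(C)C[CH:6]=[O:3]>>CC(C)(C)C[C@H:6]1[C@H:7](F)[C:5](=O)[O:3]1`. In the left-hand molecule, C7 carries a fluorine and a hydrogen and is double-bonded to C5, and C5 carries a doubly bonded oxygen of its own. In the right-hand molecule, C6 is double-bonded to O3 and bears a hydrogen and a methylene group, and that methylene group leads on to a tert-butyl group. As drawn, from left to right, this step is a [2+2] cycloaddition of a ketene with a carbonyl compound to a beta-lactone. The drawn product holds a four-membered ring. The new bond C7-C6 joins a carbon end of each reacting double bond, and the new bond C5-O3 joins the other two ends. C7-C5 drops to a single bond, and C6-O3 drops to a single bond.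

So what do we want to know? How high is the saddle point on the way to that ring? And how far does the number move when we change the kind of energy, the method or the medium?

We need a starting convention: unless something else is named, an energy here is an electronic energy at ωB97M-V/def2-TZVP on geometries from B3LYP-D3(BJ)/def2-SVP in the gas phase, and a barrier is counted from the separated molecules. For this step the calculation gives a barrier in electronic energy above the separated molecules at ωB97M-V/def2-TZVP//B3LYP-D3(BJ)/def2-SVP in the gas phase that comes to 10.5 kcal/mol.

Now go through the kinds of energy one at a time. Zero-point energy is the vibrational energy that a molecule keeps even in its lowest vibrational state. Including it, the step has a barrier in electronic energy with zero-point energy above the separated molecules at ωB97M-V/def2-TZVP//B3LYP-D3(BJ)/def2-SVP in the gas phase that comes to 12.3 kcal/mol. The next kind of energy is enthalpy. Here the step has a barrier in enthalpy above the separated molecules at ωB97M-V/def2-TZVP//B3LYP-D3(BJ)/def2-SVP in the gas phase that comes to 11.6 kcal/mol. Then comes free energy, with every mode treated as harmonic. The step now carries a barrier in free energy (harmonic, 1 atm) above the separated molecules at ωB97M-V/def2-TZVP//B3LYP-D3(BJ)/def2-SVP in the gas phase that comes to 24.5 kcal/mol. The low vibrational modes are the next thing to change. That choice leaves the step with a barrier in free energy (low modes after Grimme, 1 atm) above the separated molecules at ωB97M-V/def2-TZVP//B3LYP-D3(BJ)/def2-SVP in the gas phase that comes to 25.2 kcal/mol. The last change of this sort is the standard state. With it the calculation shows a barrier in free energy (harmonic, 1 M) above the separated molecules at ωB97M-V/def2-TZVP//B3LYP-D3(BJ)/def2-SVP in the gas phase that comes to 22.6 kcal/mol, and beside it a barrier in free energy (low modes after Grimme, 1 M) above the separated molecules at ωB97M-V/def2-TZVP//B3LYP-D3(BJ)/def2-SVP in the gas phase that comes to 23.3 kcal/mol.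

Next, leave the geometries alone and change the method. Keeping the structures of the saddle point and of the minima on both sides as B3LYP-D3(BJ)/def2-SVP gave them, the barrier in electronic energy above the separated molecules in the gas phase is 6.3 kcal/mol at B3LYP-D3(BJ)/def2-SVP, 11.6 kcal/mol at M06-2X/6-311+G(d,p), 10.1 kcal/mol at ωB97X-D/def2-SVP, 11.7 kcal/mol at ωB97X-D/def2-TZVP and 10.5 kcal/mol at ωB97M-V/def2-TZVP. Taking the methods in turn, going from B3LYP-D3(BJ)/def2-SVP to M06-2X/6-311+G(d,p)//B3LYP-D3(BJ)/def2-SVP, in electronic energy in the gas phase, raises the barrier, counted from the separated molecules, by 5.3 kcal/mol. Likewise, going from B3LYP-D3(BJ)/def2-SVP to ωB97X-D/def2-SVP//B3LYP-D3(BJ)/def2-SVP, in electronic energy in the gas phase, raises the barrier, counted from the separated molecules, by 3.8 kcal/mol. And going from B3LYP-D3(BJ)/def2-SVP to ωB97X-D/def2-TZVP//B3LYP-D3(BJ)/def2-SVP, in electronic energy in the gas phase, raises the barrier, counted from the separated molecules, by 5.4 kcal/mol.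

Last comes the medium, and there are four continuum treatments to go through. In the first, going from the gas phase to a conductor-like polarizable continuum model of acetonitrile at B3LYP-D3(BJ)/def2-SVP, in electronic energy, moves the barrier, counted from the separated molecules, by 0.6 kcal/mol, which counts as about the same. In the second, going from the gas phase to the SMD (solvation model based on density) continuum model of acetonitrile at B3LYP-D3(BJ)/def2-SVP, in electronic energy, lowers the barrier, counted from the separated molecules, by 1.6 kcal/mol. In the third, going from the gas phase to a conductor-like polarizable continuum model of toluene at B3LYP-D3(BJ)/def2-SVP, in electronic energy, moves the barrier, counted from the separated molecules, by 0.2 kcal/mol, which counts as about the same. In the fourth, going from the gas phase to the SMD (solvation model based on density) continuum model of toluene at B3LYP-D3(BJ)/def2-SVP, in electronic energy, moves the barrier, counted from the separated molecules, by 0.6 kcal/mol, which counts as about the same.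

Where does the step lead? Its path ends at the ring we drew, and the calculation has a reaction energy of -36.5 kcal/mol in electronic energy between the minima at the two ends of the path at B3LYP-D3(BJ)/def2-SVP in the gas phase. Beside that stands a reaction energy of -39.3 kcal/mol in electronic energy between the minima at the two ends of the path at ωB97M-V/def2-TZVP//B3LYP-D3(BJ)/def2-SVP in the gas phase.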